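Reading the groups straight off `COC(=O)[N-:2]/[N+:5](C)=[N:6]/C.C/[CH:8]=[CH:9]\C>>COC(=O)[N:2]1[N:5](C)[N:6](C)[C@H:8](C)[C@@H:9]1C`: N2 carries the methoxycarbonyl group, N5 and N6 each carry a methyl group, and C8 and C9 each carry a methyl group and a hydrogen. As drawn, from left to right, this step is a 1,3-dipolar cycloaddition of an azimine to an alkene. The azimine is a chain of three nitrogens, N2, N5 and N6, drawn with a formal negative charge on N2, a formal positive charge on N5 and a double bond between N5 and N6. The alkene has its two methyl groups drawn cis across the C8-C9 double bond. Two bonds form: N6-C8 and N2-C9. C8-C9 drops to a single bond, and N6-N5 drops to a single bond too. The product is a ring of five atoms, made up of N2, N5, N6, C8 and C9, drawn with no formal charges. Worth noting for later: C8 and C9 are stereocentres in the product, each drawn with a defined configuration. No structure was relaxed in a solvent model: each such model acts on the gas-phase geometries as they are; the barriers told here are electronic energies, all at B3LYP-D3(BJ)/def2-SVP; as its zero a barrier has the separated molecules. For this step the calculation gives a barrier of 9.3 kcal/mol in a conductor-like polarizable continuum model of acetonitrile and of 9.0 kcal/mol in the SMD (solvation model based on density) continuum model of acetonitrile: a change of -0.3 kcal/mol. Looking at all 224 counted steps of this class, the median of the shifts is -0.7 kcal/mol, and -1.2 kcal/mol to -0.3 kcal/mol is the span of eight in ten; this step belongs to those counted and lies at the upper edge of that span. With a further step of the class in view, its barrier in the conductor-like model of acetonitrile less 0.7 kcal/mol stands for the one in the SMD model of acetonitrile; the margin that goes with the estimate is 0.5 kcal/mol, the farthest that the span runs from its median; the margin speaks of the shift alone and leaves open whether either model is right; at 0.5 kcal/mol the margin is over half of the median's 0.7 kcal/mol: the rule says which way the barrier shifts rather than how far. With this step's own numbers the rule reads 9.3 kcal/mol less 0.7 kcal/mol, or 8.6 kcal/mol, beside 9.0 kcal/mol computed in the SMD model of acetonitrile; the two lie 0.4 kcal/mol apart, inside the margin; the barrier in the conductor-like model of acetonitrile, left as it is, lies 0.3 kcal/mol from the value computed in the SMD model of acetonitrile: nearer than the rule's estimate. On the same geometries the more reliable ωB97M-V/def2-TZVP puts this step's gas-phase barrier 7.0 kcal/mol higher than B3LYP-D3(BJ)/def2-SVP does.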